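`Fc1c(F)c(F)c([C:3]([CH:6]=[C:10]=[O:8])=[O:4])c(F)c1F.CO[C:7]#[CH:5]>>CO[c:7]1[o:4][c:3](-c2c(F)c(F)c(F)c(F)c2F)[cH:6][c:10](=[O:8])[cH:5]1`

`FC(F)(F)c1cccc([C:3]([CH:6]=[C:10]=[O:8])=[O:4])c1.CO[C:7]#[CH:5]>>CO[c:7]1[o:4][c:3](-c2cccc(C(F)(F)F)c2)[cH:6][c:10](=[O:8])[cH:5]1`

One class holds both reactions shown: taken from left to right as drawn, either one is a [4+2] cycloaddition of an alpha-oxoketene with an alkyne to a 4H-pyran-4-one.

The single change between the two structures is the aryl group on C3: the pentafluorophenyl member carries a benzene ring with five fluorine atoms there, and the 3-(trifluoromethyl)phenyl member carries a benzene ring with one trifluoromethyl group, meta to the point of attachment. In each reaction the left-hand side holds two separate molecules. One is the alpha-oxoketene, in which C3 is doubly bonded to O4 and singly bonded to C6, C6 is doubly bonded to C10, and C10 is doubly bonded to O8. The other is an alkyne with the triple bond C7-C5, a methoxy group on C7 and a hydrogen on C5. The right-hand side holds one molecule, built around a six-membered ring with one oxygen atom in it. That ring runs O4, C3, C6, C10, C5, C7 and back to O4, with O8 outside it as the carbonyl oxygen on C10. Two bonds form, O4-C7 and C10-C5. O4-C3 drops to a single bond, C6-C10 drops to a single bond, C3-C6 rises to a double bond, and C7-C5 goes from triple to double. No pair of atoms bonded on the left-hand side is parted on the right-hand side. On both sides the changed group sits directly on C3, an atom whose bonds change, and so stands next to O4 and C6. Its fluorine atoms lie further off.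

Only the level changes; the reaction energies stay electronic and in the gas phase; two reaction energies within 1.0 kcal/mol of each other are too close to call; otherwise the more negative one is named as the lower; the structures of reactants and products were optimised once, at B3LYP-D3(BJ)/def2-SVP, and both levels use them; one definition serves both members: right-hand side less left-hand side, taken between the separate, relaxed molecules of the two sides.

The pentafluorophenyl member's reaction energy at M06-2X/def2-TZVP amounts to -70.7 kcal/mol, the 3-(trifluoromethyl)phenyl member's to -68.5 kcal/mol; the difference comes to 2.2 kcal/mol, and the lower value belongs to the pentafluorophenyl member.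

The reaction energies at ωB97M-V/def2-TZVP are -71.3 kcal/mol (the pentafluorophenyl member) and -68.8 kcal/mol (the 3-(trifluoromethyl)phenyl member): a difference of 2.5 kcal/mol, and the pentafluorophenyl member lies lower.

On paper, the 3-(trifluoromethyl)phenyl member's reaction forwards and the pentafluorophenyl member's backwards add up to an exchange, whose energy is the 3-(trifluoromethyl)phenyl member's reaction energy less the pentafluorophenyl member's.

The step from M06-2X/def2-TZVP to ωB97M-V/def2-TZVP changes the reaction energy of the pentafluorophenyl member by -0.6 kcal/mol and that of the 3-(trifluoromethyl)phenyl member by -0.3 kcal/mol; the difference reads +2.2 kcal/mol at M06-2X/def2-TZVP and +2.5 kcal/mol at ωB97M-V/def2-TZVP and so changes by 0.3 kcal/mol.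

Within the class (333 counted pairs from 229 reactions), one reaction energy shifts by 0.5 kcal/mol and a pair's difference by 0.3 kcal/mol (median sizes); in eight pairs out of ten the difference changes by 0.6 kcal/mol at most; ranking is possible at M06-2X/def2-TZVP for 214 pairs: at ωB97M-V/def2-TZVP the ranking comes out the same in 202, opposite in none, too close to call in 12; this pair is part of that count.

On a further pair from this class, the difference at ωB97M-V/def2-TZVP can be put equal to the one at M06-2X/def2-TZVP, a rule that is off by 0.6 kcal/mol or less eight times out of ten; the lower member stays the lower in 202 of 214 pairs that can be ranked; one reaction energy alone shifts by 0.5 kcal/mol in the median, more than the 0.3 kcal/mol of a difference but short of double; the counts compare one setting with the other and give no verdict on either level.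

In this pair the difference changes by 0.3 kcal/mol, within the rule's 0.6 kcal/mol; the pentafluorophenyl member stays the lower member, at M06-2X/def2-TZVP and at ωB97M-V/def2-TZVP.

How often such an estimate holds was counted on some computed cases of the class; for further cases it may hold less often.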